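Take the bonds to be made and broken in `CC(=O)[N-:4][N+:5](C)=[CH2:1].[CH2:2]=[CH2:9]>>CC(=O)[N:4]1[N:5](C)[CH2:1][CH2:2][CH2:9]1`: what is new at C1, C2, C9 and N4? The step drawn here, read from left to right, is a 1,3-dipolar cycloaddition of an azomethine imine to an alkene. You make two bonds, C1-C2 and N4-C9. What gives way? C1-N5 drops to a single bond, and C2-C9 drops to a single bond. The azomethine imine is a chain of C1, N5 and N4, with a formal positive charge on N5 and a formal negative charge on N4. What sits on these atoms? C1 is a methylene end, N5 also carries a methyl group, and N4 carries an acetyl group. Ethene supplies C2 and C9, two methylene carbons. The ring in the product has five members, N4, N5, C1, C2 and C9, and it is drawn neutral. Barriers are told in electronic energy, at B3LYP-D3(BJ)/def2-SVP; the structures are the gas-phase ones throughout, and a solvent model is laid on them in single-point calculations; the zero of every barrier is the separated molecules. This step has a barrier of 5.7 kcal/mol in the gas phase and one of 6.7 kcal/mol in a conductor-like polarizable continuum model of toluene: a change of +1.0 kcal/mol. Among the steps counted for the class, 222 in all, the median shift of the barrier is +1.6 kcal/mol; eight of ten lie between +0.8 kcal/mol and +2.6 kcal/mol; this step belongs to those counted and lies within that span. With a further step of the class in view, add 1.6 kcal/mol to the value in the gas phase, and the result estimates that step's barrier in the conductor-like model of toluene, plus or minus 1.0 kcal/mol, the farthest that the span runs from its median; the margin tells how well the one medium's barrier can stand in for the other's, nothing on the continuum model's accuracy; more than half of the median shift is margin here (1.0 kcal/mol of 1.6 kcal/mol): the direction carries to a further step, the size much less so. This step's barrier by the rule is 5.7 kcal/mol plus 1.6 kcal/mol, which is 7.3 kcal/mol, while the conductor-like model of toluene gives 6.7 kcal/mol, a distance of 0.6 kcal/mol, inside the margin; without the 1.6 kcal/mol of the rule the gap is 1.0 kcal/mol.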